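Reading the reacting atoms off `C=[CH:4][C:8](=O)[N:2](O)[CH:5]=O`: N2 carries a hydroxyl group and two carbonyl carbons, C5 of a formyl group with its one hydrogen, and C8, which has no hydrogen and links N2 to C4. C4 is the inner carbon of a vinyl group, with a methylene end beyond it, and holds one hydrogen. The whole step as drawn is `C=[CH:4][C:8](=O)[N:2](O)[CH:5]=O>>C=[CH:4][CH:5]=O.O=[C:8]=[N:2]O`. The bonds that change in this step: a carbon-carbon bond forms, a carbon-carbon bond breaks, a carbon-nitrogen bond breaks and a carbon-nitrogen single bond becomes a double bond; the members of its class, steps that start from one molecule, drawn from two public data sets and recomputed here, share this pattern. Membership goes by the changing bonds and by which of them share an atom, not by what else the molecule bears; the largest member has 10 non-hydrogen atoms. The reactant is one open-chain molecule with no ring as drawn, and two molecules come out of it. C5 trades its partner: N2-C5 breaks and C5-C4 forms, which places the formyl group on the vinyl carbon. C8 parts from C4: C8-C4 breaks, and N2-C8 rises to a double bond. At the saddle point C4, C5, N2 and C8 make up a ring of four atoms. One product is acrolein, `C=[CH:4][CH:5]=O`, in which C4 now bears the aldehyde carbon C5. The other is hydroxy isocyanate, `O=[C:8]=[N:2]O`, where C8 has double bonds to its oxygen and to N2, and N2 has the hydroxyl group as its further neighbour. The geometries come from B3LYP-D3(BJ)/def2-SVP; the barriers, electronic energies in the gas phase, count from the minimum at the reactant end of the path. From B3LYP-D3(BJ)/def2-SVP to ωB97M-V/def2-TZVP this step's barrier goes from 72.3 kcal/mol to 74.6 kcal/mol: by +2.3 kcal/mol. The class's own record, 162 steps computed alike: a median move of +2.0 kcal/mol, eight of ten from -2.4 kcal/mol to +4.5 kcal/mol: this step lies inside that span. Here the allowance outweighs the class's median move, +2.0 kcal/mol; take the barrier at B3LYP-D3(BJ)/def2-SVP of a next step computed alike and add the median of its class; the barrier at ωB97M-V/def2-TZVP should lie within 4.4 kcal/mol of that: eight of ten or more of the counted steps lay inside. Left as it stands, this step's 72.3 kcal/mol at B3LYP-D3(BJ)/def2-SVP lies 2.3 kcal/mol from its barrier at ωB97M-V/def2-TZVP; with the median added the sum reads 74.3 kcal/mol and misses by 0.3 kcal/mol: within the allowance. This step is one of the 162 steps counted.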